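Here is what the forecaster could see: the structures, the bonds that change and the question being asked. What it could not see was any number from the calculation. For the moment, you sit in the same seat, so take a look at the reaction: `c1(cc(C)c(c(C)c1)O[c:2]1cc(NCCN2CCNCC2)n[c:3]([cH:5]1)Nc1ccc(cc1)C#N)C.[CH3:4]>>N1(CCNCC1)CCNC1N=[C:3]([C@@H:5]([C:2](C=1)Oc1c(cc(C)cc1C)C)[CH3:4])Nc1ccc(C#N)cc1`.

In kind, the step is an addition of a small carbon radical to a carbon of a six-membered aromatic ring.

What can you read off the drawing? The ring holds one nitrogen. C5 bears a hydrogen and stands between C2, which carries the aryloxy oxygen, and C3, which carries the anilino nitrogen. The new bond is C5-C4. In the product, C5 carries both the hydrogen and the methyl group, and the unpaired electron is drawn on C2. C2-C5 and C3-C5 each drop to a single bond.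

How did the forecaster reason from there? The forecaster reasoned that the ring would give up its aromatic character and that the new sigma bond would repay this only in part. It reasoned that the barrier should sit close to that of a methyl radical adding to benzene. The forecaster judged C5 to be an electron-rich position between its donor neighbours. A weakly nucleophilic methyl radical should get no help there and might pay a little for it. The forecaster thought that the ring nitrogen should offset part of that cost. It concluded that no strong acceleration should appear. The transition state was expected to be early, with C5-C4 far from its final length.

Now turn to the calculation. The source of energies and coordinates is OrbMol v2, which is a neural network potential. Here is the convention for what comes next: the measure is gas-phase electronic energy, from the isolated molecules.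

How high is the climb? The methyl radical meets a barrier of 8.7 kcal/mol. The blind forecast of 9.5 kcal/mol for the barrier lay 0.8 kcal/mol too high. The barrier belongs to one initial conformer.

And what is the balance of the whole step? The two sides differ by a -14.7 kcal/mol reaction energy, between the isolated, relaxed molecules of both sides. At this level the step is downhill, so the guess that the new sigma bond would only partly repay the lost aromatic character did not hold.

Next, look at the geometry, picture by picture, beginning with the ring. The reactant has C2-C5 of length 1.39 Å at the path's reactant end and C3-C5 measuring 1.39 Å at the path's reactant end. The transition state shows C2-C5 of length 1.42 Å in the transition structure and C3-C5 measuring 1.42 Å in the transition structure. The product has C2-C5 at 1.50 Å at the path's product end and C3-C5 measuring 1.51 Å in the path's last minimum.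

What about the new bond? The product has C5-C4 measuring 1.54 Å at the product end. The calculation places the two carbons at the transition state with a C5-C4 distance of 2.17 Å in the transition state. The guess of 2.27 Å for C5-C4 proved 0.10 Å too long. The potential stands in for ωB97M-V/def2-TZVPD. To match DFT on steps of this kind, the energy of the separated reactants was raised by four tenths of a kcal/mol.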